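On seeing `COC(=O)Oc1cccc[c:9]1[O:3]/[C:1](C)=[N:2]/C>>COC(=O)Oc1cccc[c:9]1[N:2](C)[C:1](C)=[O:3]`, the forecaster pictured an aryl group migrating from oxygen to nitrogen inside one imidate molecule. The step drawn here, read from left to right, is a Chapman rearrangement. In the reactant, C9 is a ring carbon bonded to O3, and O3 is bonded to C1. C1 carries a methyl group and a double bond to N2, and N2 bears a methyl group of its own. The ring carbon next to C9 carries a methyl carbonate group, which stands unchanged on both sides of the arrow. In the product, N2 is bonded to C9, to C1 and to its methyl group, and C1 carries a double bond to O3. C9-N2 forms and C9-O3 breaks, while C1-N2 drops to a single bond and O3-C1 rises to a double bond.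

The forecaster pictured C9, O3, C1 and N2 as held in one tight arrangement throughout the step. It expected C9 to become pseudo-tetrahedral under the approach of N2. The forecaster reasoned that a carbonyl and an aryl-nitrogen bond would replace a carbon-nitrogen double bond and an aryl-oxygen bond, and it expected a strongly downhill step. It thought that the tight geometry and the disruption of the benzene ring at C9 would be the main costs on the way up. The forecaster reasoned that the neighbouring carbonate group would draw electron density away inductively and would ease the barrier a little. It also expected that group to get in the way of the migrating centre. The methyl group on N2 should leave that atom a reasonable nucleophile, and the methyl group on C1 should do little. In the forecaster's view these costs would fix the barrier in free energy. The forecaster reasoned that both partial bonds would have to span the tight geometry, and it expected C9-N2 and C9-O3 to be stretched at the saddle point with C9 only partly rehybridized. The forecaster argued that bond making and bond breaking would be symmetric through such a small ring, and it concluded that the saddle point should be central.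

The bond that must break is the natural place to start, and the optimised reactant has a C9-O3 distance of 1.37 Å at the reactant end of the path. The saddle point has a C9-O3 distance of 1.67 Å at the transition state. The forecast of 1.90 Å for C9-O3 is 0.23 Å longer than the calculated value. On the forming side the computed structure has a C9-N2 distance of 1.80 Å. The forecast of 2.00 Å for C9-N2 is 0.20 Å longer than the calculated value. The path ends with a C9-N2 distance of 1.42 Å at the product end of the path.

How high is the passage over this saddle point? Barriers are counted from the reactant at its lowest located minimum; unless something else is named they are given in free energy (low modes after Grimme, 1 M), in the gas phase, at B3LYP-D3(BJ)/def2-TZVP//B3LYP-D3(BJ)/def2-SVP. In the calculation, with the saddle point and the minima on both sides kept as optimised at B3LYP-D3(BJ)/def2-SVP, the barrier in free energy (low modes after Grimme, 1 M) above the reactant at its lowest located minimum in the gas phase comes to 38.6 kcal/mol at B3LYP-D3(BJ)/def2-SVP, 42.5 kcal/mol at M06-2X/6-31G(d), 42.2 kcal/mol at M06-2X/def2-TZVP, 38.8 kcal/mol at ωB97X-D/def2-TZVP and 38.3 kcal/mol at B3LYP-D3(BJ)/def2-TZVP. The blind forecast of 38.0 kcal/mol for the barrier in free energy (low modes after Grimme, 1 M) above the reactant at its lowest located minimum at B3LYP-D3(BJ)/def2-TZVP//B3LYP-D3(BJ)/def2-SVP in the gas phase lies 0.3 kcal/mol under the calculated value and counts as a hit. Going from the gas phase to the SMD (solvation model based on density) continuum model of toluene at B3LYP-D3(BJ)/def2-SVP, in electronic energy, lowers the barrier, counted from the reactant at its lowest located minimum, by 1.3 kcal/mol. Going from the gas phase to the SMD (solvation model based on density) continuum model of acetonitrile at B3LYP-D3(BJ)/def2-SVP, in electronic energy, lowers the barrier, counted from the reactant at its lowest located minimum, by 2.3 kcal/mol.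

How far have the bonds come at the saddle point? Bond orders are Wiberg bond orders in the IAO basis and charges are IAO charges, at B3LYP-D3(BJ)/def2-SVP. The forming bond has a C9-N2 bond order of 0.53 at the transition state, and the breaking one has a C9-O3 bond order of 0.60. The bonds from C1 to its two heteroatoms show an O3-C1 bond order of 1.25 and a C1-N2 bond order of 1.57. The charges go from -0.33 e on N2 at the reactant end of the path to -0.21 e on N2 at the transition state. At the other end of the chain the same comparison has -0.32 e on O3 at the reactant end of the path against -0.38 e on O3 at the transition state. The migrating carbon has 0.19 e on C9 at the reactant end of the path and 0.23 e on C9 at the transition state. Along the path the bonds change in one stage. C9-N2 stands at 53% of its change in bond order at the transition state. C9-O3 stands at 40% of its change in bond order. On average the two forming and breaking bonds stand at 46% of their change in bond order. The computed structure has a synchronicity of 0.86 at the transition state. The blind forecast that the transition state would be central holds: the saddle point is central.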